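The groups at the reacting atoms can be read from the drawing of the step: `CC[N:1]=[N+:6]=[N-:7].CCOC(=O)C[C:9]#[CH:3]>>CCOC(=O)C[c:9]1[n:7][n:6][n:1](CC)[cH:3]1`. As drawn, from left to right, this step is a 1,3-dipolar cycloaddition of an azide to an alkyne. On the left stand ethyl azide and the ethyl ester of a terminal alkyne. The azide chain runs N1, N6, N7: the ethyl group sits on N1, N6 carries a formal positive charge and N7 a formal negative charge. In the alkyne, the end carbon C3 bears one hydrogen, and C9 bears a methylene group, which joins it to the carbonyl carbon of the ester group. On the right stands one molecule, a triazole, whose five-membered ring holds three nitrogen atoms and two carbon atoms and carries no formal charge. Two bonds are new on this side: N1-C3 forms between the ethyl-bearing nitrogen and the hydrogen-bearing carbon, and N7-C9 forms between the negatively charged nitrogen and the carbon with the methylene group. The drawn triple bond of the alkyne and the drawn double bonds of the azide chain are gone; each of these atom pairs stays bonded, as a bond of the ring. C3 stands between the two substituted ring atoms, N1 and C9. Both levels are run on one set of geometries, from B3LYP-D3(BJ)/def2-SVP; all energies are electronic energies in the gas phase; each reaction energy is taken between the separate, relaxed molecules of the two sides. At B3LYP/def2-SVP this step's reaction energy is -72.9 kcal/mol; at B3LYP-D3(BJ)/def2-SVP it is -78.4 kcal/mol; the shift is -5.5 kcal/mol. In this class, with 427 steps counted, the median shift is -6.7 kcal/mol, with eight of ten between -8.2 kcal/mol and -5.3 kcal/mol; among those counted, this step lies inside that span. With a further step of this class in hand, the class's rule gives that step's reaction energy at B3LYP-D3(BJ)/def2-SVP as the one at B3LYP/def2-SVP less 6.7 kcal/mol, allowing 1.5 kcal/mol, as far as that span reaches from the median; that margin is on the change of level alone. Applied to this step, the rule turns -72.9 kcal/mol into -79.6 kcal/mol (less 6.7 kcal/mol), where B3LYP-D3(BJ)/def2-SVP gives -78.4 kcal/mol; the two values lie 1.2 kcal/mol apart, inside the margin.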